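What exactly is "the barrier" of this step, when one saddle point can carry several numbers?

Two bonds have to change in `[cH:1]1n(c2c(/c([n:8]1)=N/C)[nH]c(=O)n2C)C.c1c(ccc([CH2:2][Br:5])c1)F>>c1([CH2:2][n+:8]2[cH:1]n(C)c3n(C)c([nH]c3/c2=N/C)=O)ccc(F)cc1.[Br-:5]`: N8-C2 forms and C2-Br5 breaks. In the substrate N8 is an uncharged ring nitrogen, and in the fluorobenzyl bromide C2 is a methylene carbon bonded to Br5. In the product N8 carries a positive formal charge and is bonded to C2, and Br5 stands apart as bromide. The drawing shows a displacement of halide from an alkyl halide by the ring nitrogen of a pyridine-type heteroarene.

That leaves three questions. How high does the saddle point stand? In which kind of energy? Counted from where?

For the first number, values are gas-phase electronic energy, counted from the separate molecules, save where noted. A neural network potential named OrbMol v2 produced the energies and coordinates. The step then has a barrier of 29.4 kcal/mol above the isolated molecules, in electronic energy. The path was traced from a single initial conformer.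

Next comes the kind of energy, and here we go from the bare electronic energy to the free energy. Treating low modes after Grimme gives each vibration an entropy between that of a harmonic oscillator and that of a free rotor, closer to the rotor the softer the vibration, while zero-point energy and enthalpy stay harmonic. The step now has a barrier of 44.3 kcal/mol above the isolated molecules, in free energy (1 atm, 298 K, low modes after Grimme). Free energy in place of electronic energy raises the barrier counted from the separated molecules by 14.9 kcal/mol.

Now the last question: from where is the barrier counted? Two partners give two answers, the isolated molecules, which we have used so far, or the pair of them lying together as one minimum. The step then has a barrier of 42.6 kcal/mol above the complex of the two partners, in electronic energy. From the partners' complex the electronic barrier is 13.2 kcal/mol higher than from the separated molecules. And the other kind of energy gives a barrier of 43.0 kcal/mol above the complex of the two partners, in free energy. The potential aims to copy ωB97M-V/def2-TZVPD.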